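Which number do I quote when someone asks for the barrier of this step?

Take the bonds that have to change in `Fc1cc(F)cc(C[N+:8]([B-:9](F)(F)[CH2:7][CH:5]=[CH2:2])=[CH2:6])c1>>Fc1cc(F)cc(C[N:8]([B:9](F)F)[CH2:6][CH2:2][CH:5]=[CH2:7])c1`: C2-C6 forms and C7-B9 breaks. The step drawn here, read from left to right, is a transfer of the allyl group from boron to the imine carbon within the adduct of an allylborane with an imine, over a ring of six, giving an aminoborane. The drawing shows more: C5-C7 rises to a double bond, C2-C5 drops to a single bond, and N8-C6 drops to a single bond as well. The formal charges on N8 and B9 are gone on the right, where B9 keeps its two fluorines and N8 keeps its difluorobenzyl group. The six reacting atoms, C2, C5, C7, B9, N8 and C6, form a ring, and at the saddle point they lie roughly as in the boat form of cyclohexane.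

How high does that saddle point lie? How does the figure move when the kind of energy changes, and how when the level of theory changes? The barriers that come next all belong to that one saddle point.

Your answer starts with a convention. Throughout, energies are given in electronic energy at ωB97M-V/def2-TZVP//B3LYP-D3(BJ)/def2-SVP in the gas phase and a barrier is counted from the reactant at its lowest located minimum, unless something else is named. The bare electronic energy is the place to begin, and the calculation gives a barrier of 15.3 kcal/mol in electronic energy above the reactant at its lowest located minimum at ωB97M-V/def2-TZVP//B3LYP-D3(BJ)/def2-SVP in the gas phase.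

Zero-point energy is the vibrational energy that a molecule keeps even in its lowest quantum state. With that term included, the saddle point stands at a barrier of 15.4 kcal/mol in electronic energy with zero-point energy above the reactant at its lowest located minimum at ωB97M-V/def2-TZVP//B3LYP-D3(BJ)/def2-SVP in the gas phase. Enthalpy comes next, with a barrier of 14.7 kcal/mol in enthalpy above the reactant at its lowest located minimum at ωB97M-V/def2-TZVP//B3LYP-D3(BJ)/def2-SVP in the gas phase. Free energy puts the saddle point at a barrier of 16.5 kcal/mol in free energy (harmonic, 1 atm) above the reactant at its lowest located minimum at ωB97M-V/def2-TZVP//B3LYP-D3(BJ)/def2-SVP in the gas phase. With the low modes treated after Grimme, the figure is a barrier of 16.3 kcal/mol in free energy (low modes after Grimme, 1 atm) above the reactant at its lowest located minimum at ωB97M-V/def2-TZVP//B3LYP-D3(BJ)/def2-SVP in the gas phase. Switching the standard state leaves us with a barrier of 16.5 kcal/mol in free energy (harmonic, 1 M) above the reactant at its lowest located minimum at ωB97M-V/def2-TZVP//B3LYP-D3(BJ)/def2-SVP in the gas phase and a barrier of 16.3 kcal/mol in free energy (low modes after Grimme, 1 M) above the reactant at its lowest located minimum at ωB97M-V/def2-TZVP//B3LYP-D3(BJ)/def2-SVP in the gas phase.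

Now hold the geometries in place and vary the level of theory. On the geometries optimised at B3LYP-D3(BJ)/def2-SVP, the saddle point's and those of the minima on both sides, the barrier in electronic energy above the reactant at its lowest located minimum in the gas phase comes to 11.4 kcal/mol at B3LYP-D3(BJ)/def2-SVP, 14.4 kcal/mol at M06-2X/def2-TZVP, 10.5 kcal/mol at PBE0-D3(BJ)/def2-TZVP and 15.3 kcal/mol at ωB97M-V/def2-TZVP. Set against the level of the geometries, in electronic energy in the gas phase, the change from B3LYP-D3(BJ)/def2-SVP to M06-2X/def2-TZVP//B3LYP-D3(BJ)/def2-SVP raises the barrier, counted from the reactant at its lowest located minimum, by 3.0 kcal/mol. Alongside it, in electronic energy in the gas phase, the change from B3LYP-D3(BJ)/def2-SVP to PBE0-D3(BJ)/def2-TZVP//B3LYP-D3(BJ)/def2-SVP moves the barrier, counted from the reactant at its lowest located minimum, by 0.9 kcal/mol: the two values count as about the same.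

Where does the step lead? The step has a reaction energy of -26.9 kcal/mol in electronic energy between the minima at the two ends of the path at B3LYP-D3(BJ)/def2-SVP in the gas phase. The step has a reaction energy of -27.3 kcal/mol in electronic energy between the minima at the two ends of the path at ωB97M-V/def2-TZVP//B3LYP-D3(BJ)/def2-SVP in the gas phase.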